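`COC(=O)C[C:3]#[N+:8][S-:7].COC[CH:6]=[CH2:5]`

Both reactions keep the same alkene, `C=CCOC`, and the same reacting chain of three atoms: carbon C3, nitrogen N8 and sulfur S7. Before anything is said about energy, the structures have to be read, and the member with the ester group can stand for both: `COC(=O)C[C:3]#[N+:8][S-:7].COC[CH:6]=[CH2:5]>>COC[C@H:6]1[C:3](CC(=O)OC)=[N:8][S:7][CH2:5]1`. C3-C6 forms and S7-C5 forms in the same step, while C6-C5 drops to a single bond and C3-N8 drops to a double bond. The product of each reaction holds a ring of five atoms.

What differs is the group on C3: a (methoxycarbonyl)methyl group in `COC(=O)C[C:3]#[N+:8][S-:7]`, a propyl group in `CCC[C:3]#[N+:8][S-:7]`. That group stands directly on a reacting atom, for C3 is one end of the new bond C3-C6.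

Three things have to be known. Does a change at this spot reach the barrier at all? What does each transition state look like once the group is changed? And where does each step end?

The barrier comes first, and its terms have to be fixed. What follows is electronic energy at ωB97M-V/def2-TZVP on geometries from B3LYP-D3(BJ)/def2-SVP in the gas phase wherever nothing else is named, with each barrier counted from the separated molecules. Now the comparison can be made: from the (methoxycarbonyl)methyl member to the propyl member the barrier in electronic energy above the separated molecules at ωB97M-V/def2-TZVP//B3LYP-D3(BJ)/def2-SVP in the gas phase goes up by 3.9 kcal/mol, from 6.0 kcal/mol to 9.9 kcal/mol.

A barrier alone says nothing about the structure at the saddle point, and bond progress needs a definition too. By bond order is meant the Wiberg bond order in the IAO basis, by charge the IAO charge, at B3LYP-D3(BJ)/def2-SVP. The bond to ask about next is C3-C6, on the atom that carries the group. Has it run beyond S7-C5 in the member with the ester group? At the transition state of the (methoxycarbonyl)methyl member, S7-C5 and C3-C6 are about equally far along. The same question goes to the propyl member. At the transition state of the propyl member, C3-C6 and S7-C5 are about equally far along.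

How far along the path do these saddle points lie? The transition state is early in both members.

Side by side, what do the shares of bond change and the charges on the reacting atoms show? The two members are about the same in the share of its change in bond order that C3-C6 has made, the share of its change in bond order that S7-C5 has made, the charge on C3, the charge on S7, the charge on C6 and the charge on C5, all at the transition state.

The end of the step still has to be checked. The reaction energy in electronic energy between the separate, relaxed molecules of the two sides at ωB97M-V/def2-TZVP//B3LYP-D3(BJ)/def2-SVP in the gas phase for the propyl member, -50.5 kcal/mol, is higher than that for the (methoxycarbonyl)methyl member, -56.7 kcal/mol.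

And what do the barriers look like from the method behind the geometries? The barrier in electronic energy above the separated molecules at B3LYP-D3(BJ)/def2-SVP in the gas phase for the (methoxycarbonyl)methyl member, -0.3 kcal/mol, is lower than that for the propyl member, 4.2 kcal/mol.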